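The walk begins at the chlorine of this structure: `[RhH2+:6]<-1<-2(<-[CH2:4]=[CH:1]2C[C@@]2(C(F)(F)F)c3cc(Cl)ccc3NC(O2)=O)(<-[OH]C)<-[P:3](C)(C)CC[P:2]1(C)C>>[RhH+:6]<-1(<-[OH]C)(<-[P:2](C)(CC[P:3]1(C)C)C)[C@@H:1]([CH3:4])C[C@@]1(C(F)(F)F)c2cc(ccc2NC(O1)=O)Cl`. That chlorine sits on a benzene ring fused to a six-membered ring of nitrogen, carbonyl carbon, ring oxygen and a quaternary carbon bearing a trifluoromethyl group. From the quaternary carbon a methylene leads to C1, and C1 with C4 forms the terminal alkene held side-on by Rh6. In the starting complex Rh6 bears bis(dimethylphosphino)ethane and methanol. Two hydrogens on Rh6 complete the count, H6 among them. The whole is a singly charged cation, taken without a counterion. The step is a hydride shift from a cationic rhodium dihydride to the end carbon of a bound alkene. C4-H6 forms, and Rh6-H6 and Rh6-C4 pass into an agostic contact. Both energies and geometries are those of OrbMol v2, a neural network potential.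

A blind forecast, which saw a note on the starting form, the drawing and the kind of step but no number, came first. The forecaster took the metal for a cationic rhodium dihydride with a compact, strongly donating chelate and a weakly held methanol, and judged that H6, already lined up with the alkene, needed little reorganisation before moving to C4 while Rh6 kept C1 as a secondary alkyl. It reasoned that a hydride opposite a phosphorus donor ought to migrate readily, that the positive charge made the alkene eager to accept it, and that the nearby trifluoromethyl group helped a little. Against this it set the crowding at the secondary carbon with its bulky ring chain and the loss of the side-on alkene hold, and it settled on a low barrier of the sort seen for insertion into such hydrides. It then weighed a metal-hydrogen bond and the alkene pi bond against the new carbon-hydrogen bond, with the open site partly repaid by an agostic contact from the new methyl group or a shift of the ligands, and it called the step moderately downhill. At the transition state it placed H6 shared but still nearer Rh6 than C4, in a fairly early transition state.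

OrbMol v2 approximates ωB97M-V/def2-TZVPD, and a small network trained at that level on similar steps corrected the electronic energies. Zero-point energy is left out of the electronic energies, and a hydrogen moves in this step. Energies are gas-phase electronic energy, measured from the starting minimum. The computation shows a 3.8 kcal/mol barrier. One starting conformer stands behind the barrier. One arrangement of the ligands was computed. The guess of 8.0 kcal/mol for the barrier lay 4.2 kcal/mol too high. The step ends 2.1 kcal/mol below its start. The guess of -9.0 kcal/mol for the end minus the start turned out 6.9 kcal/mol too low.

The alkene starts lined up with the bond from Rh6 to H6, so no turn is in the barrier. At the top of the barrier Rh6-H6 measures 1.62 Å; it is 1.58 Å in the starting form and 1.86 Å in the final form. On Rh6-H6 in the transition state the forecaster gave 1.72 Å, which is 0.10 Å too long. Rh6-C4 goes from 2.24 Å through 2.24 Å at the top of the barrier to 2.32 Å. In the starting form C1-C4 is 1.38 Å, at the top of the barrier 1.42 Å, in the final form 1.50 Å. The angle C1-Rh6-H6 reads about 85° at the top of the barrier, against about 105° in the starting form and 70° in the final form. The remaining distances trace the shell around Rh6. Rh6-C1 moves from 2.14 Å at the top of the barrier to 2.05 Å in the final form. Rh6-P2 is 2.38 Å in the starting form, 2.33 Å at the top of the barrier and 2.23 Å in the final form. Rh6-P3 runs from 2.26 Å in the starting form to 2.31 Å at the top of the barrier and to 2.36 Å in the final form. The saddle-point length of C4-H6 is left out, as the method fixes it less well. C4-H6 is 1.18 Å in the final form. At the end H6 and C4 are held by Rh6 in an agostic contact that is not drawn.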